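`CC(=O)OCC[C:9](CCOC(C)=O)=[O+:8][O-:6]`

Let us start by reading the drawing, slowly. C9 carries two identical chains, and each chain runs through two methylene groups to the oxygen of an ester group. The third partner of C9 is O8, joined to it by a double bond. O8 bears a formal positive charge and is bonded to the terminal oxygen O6, which bears a formal negative charge. Here is the step as we draw it: `CC(=O)OCC[C:9](CCOC(C)=O)=[O+:8][O-:6]>>CC(=O)OCC[C:9]1(CCOC(C)=O)[O:8][O:6]1`

As drawn, from left to right, this step is a closure of a carbonyl oxide to a dioxirane. Reading across the arrow, C9-O6 forms and C9-O8 drops to a single bond. The product as drawn carries a three-membered ring of one carbon and two oxygens, and both formal charges are gone. The two ester groups are drawn alike on both sides of the arrow.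

The saddle point and the minima on both sides were optimised at B3LYP-D3(BJ)/def2-SVP. The two other levels on our board, M06-2X/6-31G(d) and PBE0-D3(BJ)/def2-SVP, are single points on those geometries. So we have some questions to put. How high is the barrier to forming C9-O6? How far does that number differ from one level to the next? And where does the product side stand against the reactant side?

We need one convention on the board: what follows is electronic energy at B3LYP-D3(BJ)/def2-SVP in the gas phase wherever nothing else is named, with each barrier counted from the reactant at its lowest located minimum.

We take the shifts one level at a time. Set against B3LYP-D3(BJ)/def2-SVP, M06-2X/6-31G(d)//B3LYP-D3(BJ)/def2-SVP lowers the barrier, counted from the reactant at its lowest located minimum, by 1.4 kcal/mol, both in electronic energy in the gas phase. Turning to the remaining level, set against B3LYP-D3(BJ)/def2-SVP, PBE0-D3(BJ)/def2-SVP//B3LYP-D3(BJ)/def2-SVP moves the barrier, counted from the reactant at its lowest located minimum, by 0.7 kcal/mol, which counts as about the same, both in electronic energy in the gas phase.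

Now we write up the barriers themselves, level by level. On the geometries optimised at B3LYP-D3(BJ)/def2-SVP, the saddle point's and those of the minima on both sides, the barrier in electronic energy above the reactant at its lowest located minimum in the gas phase comes to 29.6 kcal/mol at B3LYP-D3(BJ)/def2-SVP, 28.2 kcal/mol at M06-2X/6-31G(d) and 30.3 kcal/mol at PBE0-D3(BJ)/def2-SVP.

That leaves the two ends of the path, taken as separate minima. We write down a -16.1 kcal/mol reaction energy in electronic energy between the separate, relaxed molecules of the two sides at B3LYP-D3(BJ)/def2-SVP in the gas phase. Beside it goes a -25.4 kcal/mol reaction energy in electronic energy between the separate, relaxed molecules of the two sides at M06-2X/6-31G(d)//B3LYP-D3(BJ)/def2-SVP in the gas phase. The third entry on our board is a -19.4 kcal/mol reaction energy in electronic energy between the separate, relaxed molecules of the two sides at PBE0-D3(BJ)/def2-SVP//B3LYP-D3(BJ)/def2-SVP in the gas phase.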